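The question is which bonds change in `C[C:3](=[O:1])[O:5][CH2:7][CH2:4]CCl>>C[C:3]([OH:1])=[O:5].ClC[CH:4]=[CH2:7]` and how high the barrier of this step stands from one setting of the calculation to the next. One bond has to be made, H4-O1, and two have to be broken, H4-C4 and C7-O5. Three further bonds change their order: C4-C7 rises to a double bond, O5-C3 rises to a double bond, and C3-O1 drops to a single bond.

The reactant `C[C:3](=[O:1])[O:5][CH2:7][CH2:4]CCl` is an acetate ester. Its carbon C3 carries a methyl group, the doubly bonded oxygen O1 and the singly bonded oxygen O5. O5 is joined to the methylene carbon C7, C7 is joined to C4, and C4 carries a chloromethyl group, the hydrogen H4 and a second hydrogen. One molecule goes in and two come out: the step is an elimination of acetic acid from the ester. H4 leaves C4 and ends up on O1, while O5 leaves C7 and stays on C3. At the saddle point the reacting atoms O1, C3, O5, C7, C4 and H4 form a ring of six atoms. The product `C[C:3](=[O:5])[OH:1]` is acetic acid, with the former H4 on O1 and the double bond between C3 and O5. The product `[CH2:7]=[CH:4]CCl` is allyl chloride, with the double bond between C4 and C7 and the chloromethyl group still on C4.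

Each number in a solvent rests on single points at the gas-phase geometries, in electronic energy at B3LYP-D3(BJ)/def2-SVP, and is set against the gas phase; the barrier is counted from the minimum at the reactant end of the path; up to 0.5 kcal/mol counts as about the same. The calculation finds for this step a barrier of 48.5 kcal/mol in the gas phase. In the conductor-like model acetonitrile leaves the barrier unchanged to the tenth of a kcal/mol and toluene leaves it unchanged to the tenth of a kcal/mol: both count as about the same as in the gas phase. C3 carries both O1 and O5 on each side of the reaction as drawn. In SMD acetonitrile lowers the barrier by 0.1 kcal/mol and toluene lowers it by 0.1 kcal/mol: both count as about the same as in the gas phase. C4 and C7 likewise stay joined to each other on each side of the reaction as drawn. For each solvent the two continuum models, the conductor-like one and SMD, give barriers within 0.5 kcal/mol of each other. The charges are IAO charges. The named atoms are the oxygens O1 and O5 of the ester group, its carbon C3, the chain carbons C7 and C4, and the hydrogen H4; at them H4-O1 forms, H4-C4 and C7-O5 break, C4-C7 and O5-C3 rise to double bonds, and C3-O1 drops to a single bond. The named atoms bear 0.33 e more charge, whatever its sign, at the transition state than at the reactant end of the path. In every 100 steps computed alike whose named atoms bear over 0.10 e more charge, signs aside, at the transition state, acetonitrile in the conductor-like model lowers the barrier in 73, raises it in 7 and leaves it about the same in 20: this step belongs to the 20 with about the same barrier; in SMD acetonitrile leaves this step's barrier about the same.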